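What does it take to join the two molecules below into one ring? The step as drawn is `CC(C)[C:3]#[N+:6][C-:8](C)C.C[N:7]=[CH2:2]>>CC(C)[C:3]1=[N:6][C:8](C)(C)[N:7](C)[CH2:2]1`. As drawn, from left to right, this step is a 1,3-dipolar cycloaddition of a nitrile ylide to an imine. Partner A is `C[C-:8](C)[N+:6]#[C:3]C(C)C`, which bears C3, N6 and C8, and partner B is `[CH2:2]=[N:7]C`, which bears C2 and N7.

Partner A carries formal charges, a positive charge on N6 and a negative charge on C8. Partner B is a neutral molecule whose carbon-nitrogen double bond is C2-N7. The product is a five-membered ring with two ring nitrogens. Two bonds form, C3-C2 and C8-N7, while C2-N7 drops to a single bond and C3-N6 drops from a triple to a double bond. C3 carries the isopropyl group, C8 carries two methyl groups, N7 carries one methyl group, and C2 is a methylene end. How long are the forming bonds at the transition state? Which partner passes electrons to the other, and what does each pay to bend into shape?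

The optimised saddle point has 2.27 Å for C3-C2 and 2.50 Å for C8-N7 at the transition state. Against these stand a C3-C2 distance of 1.51 Å at the product end of the path and a C8-N7 distance of 1.48 Å. How far has each new bond come? The bond orders are of Wiberg's kind, in the IAO basis and the charges are IAO charges, at B3LYP-D3(BJ)/def2-SVP. The saddle point carries C3-C2 with a bond order of 0.30 at the transition state and C8-N7 with a bond order of 0.17. In terms of progress, C3-C2 stands at 28% of its change in bond order, and C8-N7 stands at 17% of its change in bond order. The two forming bonds have made 22% of their change in bond order on average. What becomes of C2-N7, and of C8-N6, which is drawn single on both sides? The calculation has C2-N7 with a bond order of 1.68 and C8-N6 with a bond order of 1.48. This is an early transition state. The path runs in two stages through a single transition state, with no minimum between them.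

Which partner gives electrons? The gap from the HOMO of partner B to the LUMO of partner A at B3LYP-D3(BJ)/def2-SVP, 7.0 eV, is larger than the gap from the HOMO of partner A to the LUMO of partner B at B3LYP-D3(BJ)/def2-SVP, 4.6 eV, and partner A has given up 0.19 e of charge at the transition state.

For the energies, unless the sentence names something else, read every energy as electronic energy at ωB97X-D/def2-SVP on geometries from B3LYP-D3(BJ)/def2-SVP in the gas phase and every barrier as measured from the separated molecules. What does the bending cost? The electronic distortion energy of partner B at B3LYP-D3(BJ)/def2-SVP in the gas phase, 5.3 kcal/mol, is smaller than that of partner A, 9.5 kcal/mol. Contact between the partners brings an electronic interaction energy of -16.4 kcal/mol between the two distorted partners at the transition state at B3LYP-D3(BJ)/def2-SVP in the gas phase.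

How high is the climb? The calculation arrives at a 0.6 kcal/mol barrier in electronic energy above the separated molecules at ωB97X-D/def2-SVP//B3LYP-D3(BJ)/def2-SVP in the gas phase. From the other starting point, the climb comes out as a 6.8 kcal/mol barrier in electronic energy above the complex of the two partners at ωB97X-D/def2-SVP//B3LYP-D3(BJ)/def2-SVP in the gas phase. One caution: in a basis of this size each partner borrows the other's basis functions once the two are close, which lowers the complex and the transition state by a few kcal/mol against the separated molecules (basis-set superposition). Where does the step end? It closes with a reaction energy of -74.7 kcal/mol in electronic energy between the separate, relaxed molecules of the two sides at ωB97X-D/def2-SVP//B3LYP-D3(BJ)/def2-SVP in the gas phase.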